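`C#[C:8][C:6](C)(C[CH:5]=[O:1])[NH2:4]`

An amino group, a methyl group and an ethynyl group sit on C6, and its fourth bond leads to a methylene group and on to the aldehyde carbon C5: `C#[C:8][C:6](C)(C[CH:5]=[O:1])[NH2:4]>>[H]/[N:4]=[C:6](\C)C[CH:5]([OH:1])[C:8]#C`. In this step, as in every member of its class, a carbon-carbon bond forms, a hydrogen-oxygen bond forms, a carbon-carbon bond breaks, a hydrogen-nitrogen bond breaks, a carbon-nitrogen single bond becomes a double bond and a carbon-oxygen double bond becomes a single bond; the members are steps that start from one molecule, all from a public data set and recomputed here. For the class it counts which bonds change and which of them share an atom, nothing else in the molecule; no member has more than 10 non-hydrogen atoms.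

What does each reacting atom bear at the start? C6 is a saturated carbon whose four neighbours are C8, N4, the methyl carbon and the methylene carbon. N4 carries H4 and a second hydrogen. C8 is the inner carbon of the ethynyl group, triple-bonded to the terminal carbon. C5 carries one hydrogen, the methylene carbon and a double bond to O1, and O1 bears no hydrogen.

Which atoms change partners? The ethynyl group changes its carbon: C6-C8 breaks and C5-C8 forms. H4 changes its heavy atom: N4-H4 breaks and O1-H4 forms. C6-N4 rises to a double bond, and C5-O1 drops to a single bond.

How many atoms does the reacting ring hold? At the saddle point the reacting atoms C5, C8, C6, N4, H4 and O1 form a ring of six atoms.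

What is new in the product? It is an imine at C6 and a secondary alcohol at C5, with the ethynyl group on the alcohol carbon.

One level throughout, B3LYP-D3(BJ)/def2-SVP, geometries and harmonic frequencies included; 298.15 K, an ideal gas at 1 atm; in this class one molecule passes through the saddle point; each barrier is taken from the minimum at the reactant end of the path. To reach a free energy of activation the electronic barrier is corrected for zero-point energy, for thermal enthalpy and, through minus the temperature times its change, for entropy. This step's barrier goes from 49.4 kcal/mol in electronic energy to 47.9 kcal/mol in free energy: by -1.5 kcal/mol. 53 of this class's steps give a median correction of -2.5 kcal/mol; their middle four fifths span -3.8 kcal/mol to -1.2 kcal/mol; the step told here lies inside that range. To estimate a further step of this class, take 2.5 kcal/mol off its electronic barrier and expect to be within 1.3 kcal/mol, as for at least four in five counted steps. On this step the rule predicts 46.9 kcal/mol, the calculation finds 47.9 kcal/mol, 1.0 kcal/mol away, inside the margin.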